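`Clc1ccc([N:9]=[N+:6]=[N-:4])cc1.C[C:7]#[C:2]Br`

Five atoms make up the ring in which the bonds change: N9, N6 and N4 from the azide, C2 and C7 from the alkyne. Sorting out who is who, for later me. The azide is `Clc1ccc([N:9]=[N+:6]=[N-:4])cc1`, a chain of three nitrogens. N9 is bonded to the aryl ring, N6 sits in the middle with a formal plus charge, and N4 is the free end with a formal minus charge. The aryl ring is a benzene ring with a chlorine para to N9, so the chlorine is well removed from the chain in the drawing, four bonds from N9's carbon neighbour: it is simply on the opposite ring carbon. The alkyne is `C[C:7]#[C:2]Br`, a chain of three carbons. C2 carries a bromine, C7 carries a methyl group, and the triple bond joins C2 and C7. Neither alkyne carbon carries a hydrogen.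

Now the reaction itself. Two new bonds form in this step: N9-C2 closes one side of the ring and N4-C7 closes the other. Every atom of both molecules ends up in the product, with nothing split off. The old triple bond between the two alkyne carbons becomes a ring bond, and the nitrogen chain becomes the ring's three adjacent nitrogens.

The product is `C[c:7]1[n:4][n:6][n:9](-c2ccc(Cl)cc2)[c:2]1Br`, a triazole. Going round its ring: N9, N6, N4, C7, C2, and back to N9. The aryl group stays on N9 with its chlorine still para. The bromine stays on C2, the ring neighbour of N9, and the methyl group stays on C7, the ring neighbour of N4. N6 and N4 carry no substituent.

For this reaction's class there is a card, counted over 56 reactions that we computed ourselves; as drawn, each is a 1,3-dipolar cycloaddition of an azide to an alkyne, and each has a path that joins its two ends; all of them pair an azide with an internal alkyne or ethyne. A barrier counts from the separated molecules; all energies are electronic, at ωB97M-V/def2-TZVP//B3LYP-D3(BJ)/def2-SVP in the gas phase. From 15.1 kcal/mol to 21.6 kcal/mol run the middle eight tenths of the card's barriers; the median of all is 20.0 kcal/mol. How far such an estimate carries, the members show: left out in turn and given the median of the others, they are missed by 2.0 kcal/mol on the mean; for 75% of them the estimate lies within two kcal/mol. For this reaction the estimate, the median of the other members, is 19.9 kcal/mol. The barrier from the calculation itself is 21.2 kcal/mol. Among the card's barriers this one lies inside the span that holds eight of ten. The estimate is 1.3 kcal/mol too low; this miss is smaller than the card's mean error, 2.0 kcal/mol. At the saddle point, N9-C2: between 2.15 Å and 2.30 Å in eight of ten of the card's reactions, 2.23 Å by the card's estimate, 2.26 Å in the calculation; N4-C7: between 2.12 Å and 2.25 Å in eight of ten of the card's reactions, 2.16 Å by the card's estimate, 2.16 Å in the calculation. The saddle point is early, judged by how far the bond changes have come.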